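Both members of this pair are drawn on one skeleton. In the hydrogen member, `C/[C:5]([O:7][CH:2]=O)=[CH:4]\N`, the oxygen O7 links the alkene carbon C5 to the carbonyl carbon C2. C5 carries a methyl group and is doubly bonded to C4, which bears an amino group. The product, `C[C:5](=[O:7])[CH:4](N)[CH:2]=O`, has the acyl group on C4 and a ketone at C5. Between the two drawings C2-C4 forms and C2-O7 breaks, C5-O7 rises to a double bond and C5-C4 drops to a single bond. The four reacting atoms form a ring of four at the transition state. In the amino member, `C/[C:5]([O:7][C:2](N)=O)=[CH:4]\N`, the hydrogen on C2 is replaced by an amino group, and nothing else is altered. The change sits directly on an atom that gains one bond and gives up another.

From the structures alone, the forecaster reasoned that a hydrogen on C2 would leave the migrating carbonyl carbon strongly electrophilic toward the attacking carbon. The forecaster argued that an amino group on C2 would donate its lone pair into the carbonyl group and blunt that electrophilicity. It reasoned that part of this donation would have to be given up at the transition state. The forecaster also thought, mistakenly, that the bond from C2 to the leaving oxygen would be stiffened by the nitrogen, whose donation in fact competes with that oxygen's and lessens the bond's double-bond character. Both effects, as the forecaster saw them, were expected to act in one direction, with a difference beyond the noise of the method.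

For the energies a convention is needed: the level is B3LYP-D3/TZVP in the gas phase and the energies are given in electronic energy, unless something else is named; a barrier is counted from the reactant as the data set optimised it on its own. The energies are the RGD1 data set's own, at B3LYP-D3/TZVP; the set assigned each saddle point to its reaction with a trained classifier and reports no path followed from any of them at a DFT level; bond orders and charges are ours, at B3LYP-D3(BJ)/def2-SVP on the data set's geometries. On the two barriers: the blind forecast that the hydrogen member would have the lower barrier holds: the barrier in electronic energy at B3LYP-D3/TZVP in the gas phase (above the reactant as the data set optimised it on its own) for the amino member, 53.6 kcal/mol, is higher than that for the hydrogen member, 47.9 kcal/mol. The calculation gives the difference directly: the barrier in electronic energy at B3LYP-D3/TZVP in the gas phase (above the reactant as the data set optimised it on its own) of the amino member lies 5.7 kcal/mol above that of the hydrogen member. On the size of that gap: the blind forecast of 6.0 kcal/mol for the gap by which the hydrogen member would lie below the other, both barriers taken in electronic energy at B3LYP-D3/TZVP in the gas phase (above the reactant as the data set optimised it on its own), came out 0.3 kcal/mol too large, which counts as a hit.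

The two saddle points can now be set side by side, beginning with the bonds at the substituted carbon. For the forming bond the calculation finds that C2-C4 at the transition state of the hydrogen member, 2.06 Å, is shorter than that bond at the transition state of the amino member, 2.12 Å. The breaking bond appears as C2-O7 at 1.75 Å at the transition state of the hydrogen member and as C2-O7 at 1.78 Å at the transition state of the amino member. As to position, the transition state is central in both members.

The charges on the reacting atoms come next, and here by bond order is meant the Wiberg bond order in the IAO basis, by charge the IAO charge, at B3LYP-D3(BJ)/def2-SVP on the data set's geometries. At the carbon that bears the varied group, the charge on C2 at the transition state of the hydrogen member, 0.31 e, is more negative than that at the transition state of the amino member, 0.51 e. At the oxygen, the charge on O7 at the transition state of the hydrogen member, -0.43 e, and that at the transition state of the amino member, -0.43 e, are about the same. The attacking carbon shows up as C4 with a charge of -0.16 e at the transition state of the hydrogen member and as C4 with a charge of -0.18 e at the transition state of the amino member.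

What remains is the energy of the product side, where the calculation finds that the reaction energy in electronic energy at B3LYP-D3/TZVP in the gas phase (between the molecules of the two sides, each as the data set optimised it on its own) for the hydrogen member, -2.1 kcal/mol, is higher than that for the amino member, -11.4 kcal/mol.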